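A: Here is the reaction as drawn: `C[C:9]1=[CH:8][CH2:2][O:4][S@:7](=O)[CH2:6]1>>C[C:9]([CH:8]=[CH2:2])=[CH2:6].O=[S:7]=[O:4]`. Start with the ring of the reactant. It has six atoms: C9, C8, C2, O4, S7 and C6.

B: Which groups sit on them?

A: C9 carries the methyl group and is doubly bonded to C8, which carries one hydrogen. C2 is a methylene group between C8 and O4. C6 is a second methylene group, between S7 and C9. S7 stands between O4 and C6, carries a second oxygen by a double bond, and is a stereocentre as drawn.

B: So the two ring heteroatoms are neighbours, and each is tied to a methylene carbon. Which bonds must go?

A: Read it off the products. The diene `[CH2:2]=[CH:8][C:9](=[CH2:6])C` contains only carbon and hydrogen, and `O=[S:7]=[O:4]` contains S7, O4 and the second oxygen. So C6-S7 breaks and C2-O4 breaks.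

B: What becomes of the carbons that stay?

A: C6, C9, C8 and C2 end up as one chain in the diene. C6-C9 rises to a double bond and C8-C2 rises to a double bond, while C9-C8 drops to a single bond. The methyl group stays on C9.

B: And on the sulfur side?

A: O4-S7 rises to a double bond, and S7 keeps the second oxygen. Sulfur then stands between two oxygens.

B: What is the count of changes?

A: Two bonds break and four change their order, all in the same step. Every one of the six ring bonds changes.

B: What shape does the transition state have?

A: At the saddle point the reacting atoms form a ring of six atoms, and the shape is endo.

B: How high is the barrier to breaking C6-S7 and C2-O4?

A: Energies are electronic, at B3LYP-D3(BJ)/def2-SVP; the barrier is counted from the minimum at the reactant end of the path; each number in a solvent rests on single points at the gas-phase geometries and is set against the gas phase; 0.5 kcal/mol or less counts as about the same. The calculation finds a barrier of 19.4 kcal/mol in the gas phase for this opening of the ring.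

B: In the conductor-like model acetonitrile lowers the barrier by 0.4 kcal/mol and toluene lowers it by 0.1 kcal/mol: both count as about the same as in the gas phase.

A: In SMD acetonitrile leaves the barrier unchanged to the tenth of a kcal/mol and toluene raises it by 0.3 kcal/mol: both count as about the same as in the gas phase.

B: The conductor-like model and SMD lie within 0.5 kcal/mol of each other in the barrier, for each solvent.

A: Charges are IAO charges.

B: The labelled atoms are the ring atoms as drawn, C9, C8, C2, O4, S7 and C6: C6-S7 and C2-O4 break, C6-C9, C8-C2 and O4-S7 rise to double bonds, and C9-C8 drops to a single bond.

A: Signs aside, the labelled atoms bear 0.26 e more charge at the transition state than at the reactant end of the path. Of every 100 steps computed alike whose labelled atoms bear over 0.10 e more charge, signs aside, at the transition state, acetonitrile in the conductor-like model lowers the barrier in 64, leaves it about the same in 21 and raises it in 15: this step is one of the 21 with about the same barrier; in SMD acetonitrile leaves this step's barrier about the same.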